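The first structure is `CC1(C(=O)O)CC1=O`, with labels `C[C:3]1([C:7](=O)O)[C:5](=O)[CH2:1]1`. As drawn it holds a ring of three carbon atoms. Its members are C3, C5 and C1. C5 is a carbonyl carbon, and its oxygen stands outside the ring. C1 is a methylene group. C3 bears no hydrogen: it carries a methyl group and a carboxylic acid group, whose carbon is C7. C7 hangs on the ring by one bond, to C3, and has no bond to C1 or to C5.

One atom, one label, from the first structure to the last: that is our bookkeeping. Among like atoms of a molecule the calculations do not say which one carries a label on. From the first structure to the last, by the labels: C7-C5 is there at the end and was not at the start; C1-C5 and C7-C3 were there at the start and are not at the end; C1-C7 forms and breaks again on the way.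

How are these changes shared out between two steps? What molecule stands between them, and how high does each saddle point lie?

What changes in the first step? In step 1 C1-C7 forms and C1-C5 and C7-C3 break. The bond C1-C5 breaks, and the ring of three opens. The bond C7-C3 breaks and C1-C7 forms: the carboxylic acid group stands on C3 in the reactant and on C1 in the product. The methyl group, the two oxygens of the acid group and the carbonyl oxygen on C5 have the neighbours in the product that they have in the reactant.

What molecule does that give? It gives `CC(=C=O)CC(=O)O`, with labels `C[C:3](=[C:5]=O)[CH2:1][C:7](=O)O`. There is no ring in it. C3 keeps its methyl group and its bond to C1, and C3-C5 rises to a double bond. C5 is doubly bonded on both sides, to C3 and to its oxygen, which makes a ketene unit as drawn. C1 is a methylene group between C3 and C7, and the acid group sits at the end of an open carbon skeleton.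

How high is the saddle point between these two pictures? All energies here are electronic energies, without zero-point or thermal corrections, at B3LYP-D3/TZVP in the gas phase; a barrier counts from the molecule before its step, optimised on its own. The RGD1 data set reports no path followed from any of these saddle points at a DFT level: it tied each to its reaction by a trained classifier; the energies, at B3LYP-D3/TZVP, are the set's; the bond orders and charges, at B3LYP-D3(BJ)/def2-SVP on its geometries, are ours. The data set lists step 1 in the opposite direction: there the side told here as the reactant is listed as the product, and the barrier told here is counted from the data set's own energies of the saddle point and of that side. The calculation finds a barrier of 61.5 kcal/mol for step 1. For the two sides the computed result is a reaction energy of -17.8 kcal/mol for step 1. The way back has a reverse barrier of 79.4 kcal/mol for step 1.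

What does that saddle point look like? The reacting atoms form a ring of four atoms there. The optimised structure has C1-C5 at 1.58 Å and C7-C3 at 1.75 Å and C1-C7 at 1.63 Å at the saddle point of step 1. A word on the measure used from here on: by bond order is meant the Wiberg bond order in the IAO basis, by charge the IAO charge, at B3LYP-D3(BJ)/def2-SVP on the data set's geometries. On that measure the three bonds that form or break come with a C1-C5 bond order of 0.78 at the saddle point of step 1, a C7-C3 bond order of 0.59 and a C1-C7 bond order of 0.72. The fourth changing bond has a C3-C5 bond order of 1.19.

What changes in the second step? In step 2 C7-C5 forms and C1-C7 breaks. The reactant is the ketene just drawn, and by its label C7 enters this step bonded to C1. The bond C1-C7 breaks and C7-C5 forms: the carboxylic acid group stands on C1 in the reactant and on C5 in the product. C5 is the middle carbon of the ketene unit in the reactant, with two neighbours; in the product it has three.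

What molecule does that give? It gives `C=C(C)C(=O)C(=O)O`, with labels `C[C:3]([C:5](=O)[C:7](=O)O)=[CH2:1]`. C5 is a ketone carbon here, bonded to C3 on one side and to C7 on the other. Two carbonyl carbons are neighbours. C3-C5 drops to a single bond and C1-C3 rises to a double bond. C1 is a terminal methylene group on that double bond, and C3 keeps its methyl group. Again there is no ring.

How high is this barrier? In the calculation the step has a barrier of 72.7 kcal/mol for step 2. Its two sides give a reaction energy of 3.1 kcal/mol for step 2. For the back reaction there is a reverse barrier of 69.5 kcal/mol for step 2.

And the picture at this saddle point? Here too the reacting atoms form a ring of four atoms. The computed geometry shows C7-C5 at 2.07 Å and C1-C7 at 2.09 Å at the saddle point of step 2. The two changing bonds of C7 come with a C7-C5 bond order of 0.35 and a C1-C7 bond order of 0.42. The two changing bonds of C3 come with a C1-C3 bond order of 1.33 and a C3-C5 bond order of 1.39.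

What does the profile look like when the two steps are joined into a chain of steps? We have joined these steps, which the data set holds as separate entries: one entry's product is the next entry's reactant, and its energies in the two entries agree within 0.05 kcal/mol. The numbers do not say that a molecule would take this road. The joined profile has the product of step 1 lying 17.8 kcal/mol below the starting molecule. On the barriers: judged by electronic energy, step 2 is the slowest step of this chain: its barrier, 72.7 kcal/mol, is the largest, and it is also the largest rise to any later saddle point. The highest point of this chain, the saddle point of step 1, does not belong to its slowest step: the largest barrier is step 2's. On the third structure: this chain ends 14.7 kcal/mol below the starting molecule. On the top of the profile: the saddle point of step 1, 61.5 kcal/mol above the starting molecule, is the highest point of this chain. On the second saddle point: the product of step 1 lies 17.8 kcal/mol below the starting molecule; step 2's barrier is 72.7 kcal/mol; so its saddle point lies 54.9 kcal/mol above the starting molecule.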